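In `CN(C)[C@@H]1[C@@H](C=O)[C@@H:2]2[N:5]=[N:1][C@H:7]1[CH:6]=[N:3]2>>CN(C)[C@@H]1[C@@H](C=O)[CH:2]=[N:3][CH:6]=[CH:7]1.[N:1]#[N:5]`, the groups nearest the reacting atoms stand on the two carbons that link C2 to C7: the carbon bonded to C2 bears a formyl group, and the carbon bonded to C7 bears a dimethylamino group. Each of these two carbons holds one hydrogen, and C2 and C7 hold one hydrogen each. C2 and C7 are joined by two further paths in the reactant. One runs from C2 through N5 and N1 to C7, with a double bond between the two nitrogens; the other runs from C2 through N3 and C6 to C7, with a double bond between N3 and C6. In this step C7-N1 and N5-C2 break, and N1-N5 rises to a triple bond in the departing dinitrogen. N3-C6 drops to a single bond, while C2-N3 and C7-C6 each rise to a double bond. The organic product is a single ring of six atoms, five carbons and one nitrogen, with two double bonds in it. C2, C6 and C7 each end with one hydrogen and two ring neighbours, and N3 with two ring neighbours and no hydrogen.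

30 reactions that we have computed ourselves make up a card (the numbers of one class's reactions, counted together) of this reaction's class: each is, as drawn, a retro-Diels-Alder loss of dinitrogen from the bridged adduct of an azine and an alkene or allene; they all start from the adduct of 3-methyl-1,2,4,5-tetrazine, pyridazine or a 1,2,4-triazine, and a monosubstituted alkene, an (E)-1,2-disubstituted alkene, a 1,1-disubstituted alkene or a cyclopropene; each holds 13 to 15 non-hydrogen atoms in all. The level is ωB97M-V/def2-TZVP//B3LYP-D3(BJ)/def2-SVP in the gas phase, the energies are electronic, and a barrier counts from the minimum at the reactant end of the path. The barriers on the card centre on a median of 10.2 kcal/mol and, for eight of ten, stay between 9.3 kcal/mol and 12.6 kcal/mol. The card's test on itself: each member is left out in turn and given the median of the others; the mean absolute error is 1.1 kcal/mol, and 83% of the estimates lie within two kcal/mol. The card's estimate for this reaction, made without it, comes to 10.2 kcal/mol. The calculation on this reaction itself puts the barrier at 12.7 kcal/mol. This barrier lies at the upper edge of the span in which eight of ten of the card's barriers lie, within 0.1 kcal/mol of that end. The estimate missed by 2.5 kcal/mol, too low; that is larger than the card's mean error of 1.1 kcal/mol. The card tells the two breaking bonds by their length: in each of its reactions the shorter one and the longer one; at the saddle point, the shorter breaking bond (N5-C2 here) measures 1.77 Å to 1.81 Å in eight of ten of the card's reactions, 1.80 Å by the card's estimate and 1.81 Å in the calculation; the longer breaking bond (C7-N1 here) measures 1.83 Å to 1.88 Å in eight of ten of the card's reactions, 1.84 Å by the card's estimate and 1.87 Å in the calculation.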